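`C[C@:9]1(c2ccoc2)[CH2:3][C:5](=O)[O:6]1`

The bonds to be made and broken lie among the four labelled atoms C3, C5, O6 and C9 of the reaction `C[C@:9]1(c2ccoc2)[CH2:3][C:5](=O)[O:6]1>>C[C:9](c1ccoc1)=[CH2:3].O=[C:5]=[O:6]`. The step drawn here, read from left to right, is a loss of carbon dioxide from a beta-lactone ([2+2] cycloreversion to an alkene). The reactant `C[C@:9]1(c2ccoc2)[CH2:3][C:5](=O)[O:6]1` holds these four atoms in a four-membered ring, joined in the sequence C9, C3, C5, O6 and back to C9. C9 is a stereocentre that carries no hydrogen: besides its ring bonds to C3 and O6, it bears a methyl group and a furan ring. That furan ring is attached through a carbon one atom removed from the furan oxygen. C3 is a methylene carbon, bound to C9 and C5. C5 is the carbonyl carbon of the lactone, with an exocyclic oxygen attached by a double bond and a single bond to the ring oxygen O6, which bridges C5 and C9. Two ring bonds break: C3-C5, between the methylene carbon and the carbonyl carbon, and C9-O6, between the stereocentre and the ring oxygen. These two bonds stand opposite each other in the ring. The other two ring bonds stay in place, and C3-C9 and O6-C5 each rise to a double bond. The ring therefore parts into two fragments of two ring atoms each, with no bond drawn between atoms that were unbonded in the reactant. The alkene `[CH2:3]=[C:9](C)c1ccoc1` has C3-C9 as its new carbon-carbon double bond: C3 is now a terminal methylene, and C9, no longer a stereocentre, bears the methyl group and the furan ring. The second product, `O=[C:5]=[O:6]`, has C5 doubly bonded to both O6 and the former carbonyl oxygen. One molecule gives two, and all species are drawn neutral. The furan ring is drawn unchanged on both sides. Counted from the reactant at its lowest located minimum; in this class one molecule passes through the saddle point; all at B3LYP-D3(BJ)/def2-SVP, geometries and harmonic frequencies too, as an ideal gas at 298.15 K and 1 atm. A Gibbs free energy of activation adds to the electronic barrier the changes in zero-point energy, thermal enthalpy and, times minus the temperature, entropy. In electronic energy 28.5 kcal/mol, in free energy 25.5 kcal/mol: this reaction's correction comes to -3.0 kcal/mol. By itself the entropy term is -1.1 kcal/mol: on one molecule's way to the saddle point, translation and nearly all rotation stay as they were. Four in five of 170 counted reactions of the class show a correction from -3.4 kcal/mol to -2.3 kcal/mol, median -2.9 kcal/mol; here it lies inside that range. Taking 2.9 kcal/mol off the electronic barrier of each of these reactions gave the one in free energy to within 0.6 kcal/mol in at least four cases in five: the margin to keep. For this reaction the median correction gives 25.6 kcal/mol, the computed barrier 25.5 kcal/mol: a gap of 0.1 kcal/mol, inside the margin.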